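The forecaster thought first of the six-membered ring with its sulfur and oxygen neighbours. The step as drawn is `CC(=O)N(C)[C:9]1=[CH:3][CH2:8][O:6][S@:5](=O)[CH2:1]1>>CC(=O)N(C)[C:9]([CH:3]=[CH2:8])=[CH2:1].O=[S:5]=[O:6]`. The step drawn here, read from left to right, is a retro-hetero-Diels-Alder loss of sulfur dioxide from a sultine to a diene.

What does the drawing itself say? Going around the ring, one meets C9, C3, C8, O6, S5 and C1 in turn, with a double bond between C9 and C3, a second oxygen on S5 and the amide nitrogen on C9. C1-S5 breaks and C8-O6 breaks. C1-C9 rises to a double bond, and C3-C8 rises to a double bond. O6-S5 rises to a double bond, and C9-C3 drops to a single bond. What leaves is sulfur dioxide, and what stays behind is a diene with the amide nitrogen on C9.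

How far should each breaking bond stretch at the transition state? The forecaster judged the carbon-sulfur bond to be long and weak. It reasoned that breaking this bond would relieve the distorted coordination at sulfur. It also thought that C1 would develop allylic character beside C9. C1-S5 should therefore be stretched far. The carbon-oxygen bond was thought to be shorter and stronger, and the forecaster assumed that its stretching would trail. C8-O6 should thus be stretched less.

What should the whole event cost in energy? The forecaster argued that the amide group on C9 would ease the climb somewhat. It reasoned that two bonds would still have to break before the gain of a conjugated diene and of sulfur dioxide would be felt.

Where on the path should the transition state stand? The forecaster pictured both breaking bonds as substantially elongated, with the new double bonds only partly formed. It concluded that the transition state would stand in the middle of the path.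

Now the geometry that comes out of the calculation, starting with the sulfur end of the ring. The optimised structures have C1-S5 at 1.89 Å at the reactant end of the path and C1-S5 at 2.22 Å at the transition state. The forecast of 2.45 Å for C1-S5 came out 0.23 Å too long.

At the oxygen end of the ring, the calculation places C8-O6 at 1.44 Å at the reactant end of the path and C8-O6 at 2.03 Å at the transition state. The forecast of 2.05 Å for C8-O6 came out 0.02 Å too long, which counts as a hit.

What motion carries the molecule across the saddle point? The structure has a single imaginary frequency of 358i cm-1. Of the stretching of the two breaking bonds in the imaginary mode, C8-O6 makes up 78%.

How high is the climb, and what do the two ends of the path cost? The level is M06-2X/def2-TZVP//B3LYP-D3(BJ)/def2-SVP in the gas phase and the energies are given in electronic energy, unless something else is named; a barrier is counted from the reactant at its lowest located minimum. The path computed for this step runs through the exo saddle point. Between the two sides of the drawing the calculation finds a reaction energy in electronic energy between the separate, relaxed molecules of the two sides at M06-2X/def2-TZVP//B3LYP-D3(BJ)/def2-SVP in the gas phase that comes to 8.2 kcal/mol. For the climb itself, the computed path has a barrier of 24.0 kcal/mol in electronic energy above the reactant at its lowest located minimum at M06-2X/def2-TZVP//B3LYP-D3(BJ)/def2-SVP in the gas phase. The blind forecast of 27.0 kcal/mol for the barrier in electronic energy above the reactant at its lowest located minimum at M06-2X/def2-TZVP//B3LYP-D3(BJ)/def2-SVP in the gas phase came out 3.0 kcal/mol too high.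

Where on the path does the transition state stand? By bond order is meant the Wiberg bond order in the IAO basis, by charge the IAO charge, at B3LYP-D3(BJ)/def2-SVP. The two breaking bonds come with a bond order of 0.45 for C1-S5 at the transition state and a bond order of 0.35 for C8-O6. The carbon chain of the coming diene has a bond order of 1.33 for C1-C9, a bond order of 1.48 for C3-C8 and a bond order of 1.35 for C9-C3. The leaving fragment has a bond order of 1.12 for O6-S5.

The atoms of the breaking carbon-oxygen bond can be read the same way. For the oxygen the structures give O6 with a charge of -0.56 e at the reactant end of the path and O6 with a charge of -0.70 e at the transition state. The carbon at the other end of that bond has C8 with a charge of -0.06 e at the reactant end of the path and C8 with a charge of -0.13 e at the transition state.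

One last measure puts the two breaking bonds on a common scale. C1-S5 stands at 45% of its change in bond order, and C8-O6 stands at 62% of its change in bond order. C8-O6 is further along than C1-S5 at the transition state. The forecaster's guess that C8-O6 would trail and be stretched less does not hold. On average the two breaking bonds stand at 53% of their change in bond order at the transition state. The blind forecast that the transition state would be central holds: this is a central transition state.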